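`CC(C)O[C:5](=[CH2:8])[CH2:4][O:2][S@@:3](C)=O`

A: C5 carries an isopropoxy group and a double bond to the methylene C8. Its third neighbour, the methylene C4, holds O2, and O2 leads on to S3, which bears a methyl group and a second oxygen. The step as drawn is `CC(C)O[C:5](=[CH2:8])[CH2:4][O:2][S@@:3](C)=O>>CC(C)O[C:5]([CH2:8][S@:3](C)(=O)=[O:2])=[CH2:4]`.

B: Which bonds must change between those two structures?

A: C8-S3 forms and C4-O2 breaks. C5-C4 rises to a double bond, C8-C5 drops to a single bond, and O2-S3 gains double-bond character. As drawn, from left to right, this step is a [2,3] rearrangement of an allyl sulfinate to an allyl sulfone.

B: And the transition state?

A: At the saddle point the reacting atoms C8, C5, C4, O2 and S3 form a ring of five atoms. The saddle point and the minima on both sides were optimised at B3LYP-D3(BJ)/def2-SVP, and every other level here is a single point on those geometries.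

B: Then two things are open. How high is the barrier at each level, and how far does the number differ from one level to the next? And does the reaction energy keep its sign from level to level?

A: Start with the convention. The setting, unless another is named: electronic energy, B3LYP-D3(BJ)/def2-SVP, the gas phase; a barrier is measured from the reactant at its lowest located minimum. For the step itself, the calculation gives a barrier above the reactant at its lowest located minimum, in electronic energy at B3LYP-D3(BJ)/def2-SVP in the gas phase that comes to 39.5 kcal/mol.

B: What do the two single-point levels give?

A: Keeping the basis set of the optimisation, single points on those geometries yield a barrier above the reactant at its lowest located minimum, in electronic energy at B3LYP/def2-SVP//B3LYP-D3(BJ)/def2-SVP in the gas phase that comes to 41.0 kcal/mol. Changing the basis set, single points on the same geometries yield a barrier above the reactant at its lowest located minimum, in electronic energy at B3LYP-D3(BJ)/6-31G(d)//B3LYP-D3(BJ)/def2-SVP in the gas phase that comes to 37.7 kcal/mol.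

B: Now the reaction energies, in the same sequence of levels.

A: The starting entry is a reaction energy between the reactant and the product, each at its lowest located minimum, in electronic energy at B3LYP-D3(BJ)/def2-SVP in the gas phase that comes to 2.1 kcal/mol. Next comes a reaction energy between the reactant and the product, each at its lowest located minimum, in electronic energy at B3LYP/def2-SVP//B3LYP-D3(BJ)/def2-SVP in the gas phase that comes to 4.2 kcal/mol. Then comes a reaction energy between the reactant and the product, each at its lowest located minimum, in electronic energy at B3LYP-D3(BJ)/6-31G(d)//B3LYP-D3(BJ)/def2-SVP in the gas phase that comes to -2.3 kcal/mol.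

B: Back to the barrier. What is the shift against the level of the geometry, taking the level with the same basis set to begin with?

A: In electronic energy in the gas phase, the change from B3LYP-D3(BJ)/def2-SVP to B3LYP/def2-SVP//B3LYP-D3(BJ)/def2-SVP raises the barrier, counted from the reactant at its lowest located minimum, by 1.5 kcal/mol.

B: And for the level with the other basis set?

A: In electronic energy in the gas phase, the change from B3LYP-D3(BJ)/def2-SVP to B3LYP-D3(BJ)/6-31G(d)//B3LYP-D3(BJ)/def2-SVP lowers the barrier, counted from the reactant at its lowest located minimum, by 1.8 kcal/mol. Outside that comparison, ωB97M-V/def2-TZVP, which benchmarks usually find more accurate, gives this step a reaction energy of -13.0 kcal/mol on the same geometries.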